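`C[Si](C)(C)[C:4](/[CH:6]=[CH:2]\[CH:5]=[CH:8]\C)=[C:1]=O`

Start with the groups you can read off the drawing: a trimethylsilyl group on C4 and a methyl group on C8, in `C[Si](C)(C)[C:4](/[CH:6]=[CH:2]\[CH:5]=[CH:8]\C)=[C:1]=O>>C[Si](C)(C)[C:4]1=[CH:6][CH:2]=[CH:5][C@H:8](C)[C:1]1=O`.

The step drawn here, read from left to right, is a six-electron ring closure of a dienylketene to a cyclohexa-2,4-dienone.

What does the reactant hold? Walk along its carbons in the drawn order: C1, C4, C6, C2, C5, C8. C1 is the central ketene carbon: it bears the oxygen by a double bond, has a double bond to C4 as well, and carries no hydrogen. C4 is the other ketene carbon, and besides the silicon of the trimethylsilyl group it has a single bond to C6. From there you see a double bond between C6 and C2, a single bond between C2 and C5, and a double bond between C5 and C8. C6, C2 and C5 bear one hydrogen each; C8 bears one hydrogen and the methyl group.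

Which bonds have to change? Look at the two ends of that run, C1 and C8. They are the atoms that join: C1-C8 forms, the one new bond of the step, and no bond breaks. What about the other five? Take them along the run. C1-C4 drops to a single bond. C4-C6 rises to a double bond. C6-C2 drops to a single bond. C2-C5 rises to a double bond. C5-C8 drops to a single bond.

What do you have then? A six-membered carbon ring, new in the product. C1 is now a ring ketone carbon that keeps its oxygen, C4 is a ring carbon that keeps the silicon, and C8 is a stereocentre with four single bonds, to C1, C5, the methyl group and its hydrogen.

In this class one molecule passes through the saddle point; level, geometries and harmonic frequencies: B3LYP-D3(BJ)/def2-SVP; an ideal gas, 298.15 K, 1 atm; barriers count from the reactant at its lowest located minimum. A Gibbs free energy of activation adds to the electronic barrier the changes in zero-point energy, thermal enthalpy and, times minus the temperature, entropy. The barrier goes from 11.9 kcal/mol in electronic energy to 14.0 kcal/mol in free energy: by +2.1 kcal/mol. By itself the entropy term is +3.2 kcal/mol: on one molecule's way to the saddle point, translation and nearly all rotation stay as they were. 66 reactions counted for the class: a median correction of +1.3 kcal/mol, four in five between +0.7 kcal/mol and +2.1 kcal/mol; here it lies at the upper end of that range. What to try on a further reaction of the class: add 1.3 kcal/mol, allow a margin of 0.8 kcal/mol; at least four cases in five stayed inside that. For this reaction the sum is 13.2 kcal/mol, the computed barrier 14.0 kcal/mol: a gap of 0.8 kcal/mol, inside the margin.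

How often such an estimate holds was counted on some computed cases of the class; for further cases it may hold less often.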